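Ethyl member: `CC[N+:1](=[CH2:3])[O-:2].COC(=O)C[C:7]#[CH:4]>>CC[N:1]1[CH2:3][CH:4]=[C:7](CC(=O)OC)[O:2]1`

Cyclopropyl member: `C1CC1[N+:1](=[CH2:3])[O-:2].COC(=O)C[C:7]#[CH:4]>>COC(=O)C[C:7]1=[CH:4][CH2:3][N:1](C2CC2)[O:2]1`

Each of the two reactions drawn here, read from left to right, is a 1,3-dipolar cycloaddition of a nitrone to an alkyne.

Same in both: the alkyne partner, a terminal alkyne whose triple bond runs between C4, which carries the hydrogen, and C7, which carries a methylene linked on to a methyl ester group. Same too is the nitrone core: C3 is a methylene end double-bonded to N1, N1 has the formal positive charge, and O2, bonded to N1, has the formal negative charge. Two bonds form, in both reactions: C3-C4 and O2-C7. Nothing breaks outright as drawn. C3-N1 drops to a single bond, and C4-C7 is triple in the alkyne and double in the product. The one group that changes is the substituent on N1: ethyl in the ethyl member, cyclopropyl in the cyclopropyl member, attached through a carbon in each. N1 takes on no new bond itself; it is the direct neighbour of C3 and O2, the two nitrone atoms that do. Each product is a neutral five-membered ring of N1, C3, C4, C7 and O2, with the C4-C7 double bond inside it, the ester side chain on C7 and the varied group on N1.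

A barrier means, for both members, the height above the separated molecules; gaps of 1.0 kcal/mol or less are left uncalled; electronic energy and the level B3LYP-D3(BJ)/def2-SVP hold for every barrier here; one set of geometries, from the gas phase, serves both media.

The barriers in the gas phase are 3.0 kcal/mol for the ethyl member and 5.4 kcal/mol for the cyclopropyl member, a gap of 2.4 kcal/mol with the ethyl member as the lower.

The ethyl member comes to a barrier of 5.9 kcal/mol in a conductor-like polarizable continuum model of toluene, the cyclopropyl member to one of 7.9 kcal/mol, a gap of 2.0 kcal/mol with the ethyl member as the lower.

The barriers move by +2.9 kcal/mol for the ethyl member and by +2.5 kcal/mol for the cyclopropyl member between the gas phase and the conductor-like model of toluene; the gap, the cyclopropyl member's barrier less the ethyl member's, goes from +2.4 kcal/mol to +2.0 kcal/mol: a move of 0.4 kcal/mol.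

For the 266 pairs counted in this class, which 274 reactions make up, the sizes of the moves have these medians: 2.2 kcal/mol for a barrier, 0.2 kcal/mol for a gap; for eight of ten gaps the move is 0.4 kcal/mol or less; of the 183 pairs whose gap is called in the gas phase, the order is kept in the conductor-like model of toluene by 173, turned round by none and too close to call for 10; this pair is one of those counted.

When a further pair of the class is taken up, the gap in the gas phase carries over to the conductor-like model of toluene as it is, within 0.4 kcal/mol in eight cases of ten; a single barrier is another matter: its median move, 2.2 kcal/mol, is at least twice the gap's, 0.2 kcal/mol; how true the continuum model is lies outside these numbers.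

This pair's gap moves by 0.4 kcal/mol, within the 0.4 kcal/mol that eight of ten keep; and the order stands: the lower barrier is the ethyl member's in the gas phase and in the conductor-like model of toluene.

How often such an estimate holds was counted on some computed cases of the class; for further cases it may hold less often.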